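`C[N-:5][N+:6]#[C:7]c1cccc(C#N)c1.[CH2:8]=[O:4]`

Start from the ring at the saddle point: the reacting atoms there are five, N5, N6, C7, O4 and C8.

The step as drawn, left to right: `C[N-:5][N+:6]#[C:7]c1cccc(C#N)c1.[CH2:8]=[O:4]>>C[N:5]1[N:6]=[C:7](c2cccc(C#N)c2)[O:4][CH2:8]1`

Read the left side first. `C[N-:5][N+:6]#[C:7]c1cccc(C#N)c1` is a chain: a methyl group on N5, N5 bonded to N6, N6 triple-bonded to C7, and C7 bonded to a benzene ring that also carries a cyano group. N5 has a formal negative charge and N6 a formal positive one. The other partner, `[CH2:8]=[O:4]`, is one carbon-oxygen double bond, C8 to O4. On the right, O4 is bonded to C7, and C8 to N5. Two bonds form, C7-O4 and N5-C8. O4-C8 drops to a single bond. C7-N6 is drawn triple on the left and double on the right.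

The step drawn here, read from left to right, is a 1,3-dipolar cycloaddition of a nitrile imine to a carbonyl group.

The structures leave the numbers open. The saddle point and the minima on both sides were optimised at B3LYP-D3(BJ)/def2-SVP, and each other level is a single point on those structures. How high is the barrier at the level of the optimisation? What does B3LYP-D3(BJ)/def2-TZVP give for it, and what does PBE0-D3(BJ)/def2-SVP give? How far does each value lie from the first?

Convention for these notes: unless something else is named, an energy here is an electronic energy at B3LYP-D3(BJ)/def2-SVP in the gas phase and a barrier is counted from the complex of the two partners. The calculation gives a 5.6 kcal/mol barrier above the complex of the two partners, in electronic energy at B3LYP-D3(BJ)/def2-SVP in the gas phase. The first single-point level comes out with a 5.3 kcal/mol barrier above the complex of the two partners, in electronic energy at B3LYP-D3(BJ)/def2-TZVP//B3LYP-D3(BJ)/def2-SVP in the gas phase. The second comes out with a 4.2 kcal/mol barrier above the complex of the two partners, in electronic energy at PBE0-D3(BJ)/def2-SVP//B3LYP-D3(BJ)/def2-SVP in the gas phase.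

Now the two ends of the path, levels in the same order. The optimisation level has a reaction energy of -50.8 kcal/mol between the minima at the two ends of the path, in electronic energy at B3LYP-D3(BJ)/def2-SVP in the gas phase. The first single-point level has a reaction energy of -47.7 kcal/mol between the minima at the two ends of the path, in electronic energy at B3LYP-D3(BJ)/def2-TZVP//B3LYP-D3(BJ)/def2-SVP in the gas phase. The second has a reaction energy of -60.2 kcal/mol between the minima at the two ends of the path, in electronic energy at PBE0-D3(BJ)/def2-SVP//B3LYP-D3(BJ)/def2-SVP in the gas phase.

Shifts next, each against the level of the optimisation. Taking the levels in the same order, from B3LYP-D3(BJ)/def2-SVP to B3LYP-D3(BJ)/def2-TZVP//B3LYP-D3(BJ)/def2-SVP the barrier, counted from the complex of the two partners, moves by 0.3 kcal/mol: the two values count as about the same; both barriers are in electronic energy in the gas phase. For the last level, from B3LYP-D3(BJ)/def2-SVP to PBE0-D3(BJ)/def2-SVP//B3LYP-D3(BJ)/def2-SVP the barrier, counted from the complex of the two partners, falls by 1.4 kcal/mol; both barriers are in electronic energy in the gas phase. Outside that comparison, ωB97M-V/def2-TZVP, which benchmarks usually find more accurate, gives this step a reaction energy of -59.6 kcal/mol on the same geometries.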